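In the reaction as drawn, `FC(F)c1cccc[n:8]1.Clc1ccc([C:2](=[O:1])[O:3][OH:5])cc1>>FC(F)c1cccc[n+:8]1[O-:5].Clc1ccc([C:2]([OH:1])=[O:3])cc1`, a difluoromethyl group sits on the ring carbon next to the pyridine nitrogen N8, and the peracid group of the other molecule ends in O5, which carries H5 and is joined to O3. As drawn, from left to right, this step is an oxidation of a pyridine at nitrogen to its N-oxide by a peracid. The left side holds two molecules, each drawn with no formal charge on any atom. One is the pyridine, a six-membered ring with N8 as its single ring nitrogen. The other is a benzene ring with a chlorine atom para to the ring carbon that bears C2; C2 has a double bond to O1 and a single bond to O3, and a peroxide bond links O3 to O5. The right side also holds two molecules. One is the pyridine ring with O5 attached to N8; N8 carries a formal positive charge, O5 carries a formal negative charge, and O5 has no hydrogen. The other is a carboxylic acid, with the former H5 on O1. The new bonds on the product side are N8-O5 and H5-O1. The bonds gone from the reactant side are O5-H5 and O5-O3. At C2 the drawing exchanges the roles of the two oxygens: C2-O1 drops to a single bond, and O3-C2 rises to a double bond. The class is one in which two molecules become two others; both reaction energies are differences between the separate, relaxed molecules of the two sides, product side less reactant side; everything here is at B3LYP-D3(BJ)/def2-SVP in the gas phase, the geometries and harmonic frequencies too. This step has an electronic reaction energy of -26.1 kcal/mol; with zero-point energy it stands at -25.2 kcal/mol: a correction of +0.9 kcal/mol. Zero-point energy is what vibrations hold even at absolute zero: the correction is the product side's zero-point energy less the reactant side's. Over 2,071 computed steps of every class in which two molecules become two others (up to 23 non-hydrogen atoms), the corrections have their median at +1.2 kcal/mol; -0.2 kcal/mol to +1.8 kcal/mol holds four in five; where no class is known, add 1.2 kcal/mol to the electronic reaction energy and keep a margin of 1.4 kcal/mol. A step run backwards has the opposite correction, though, so that estimate holds only for steps like those counted. In this class by itself 58 steps are counted: a median correction of +0.6 kcal/mol, with four in five from +0.5 kcal/mol to +0.7 kcal/mol; the step told here stands over that range. With the class known, add 0.6 kcal/mol to a further step's electronic reaction energy to get the one with zero-point energy, with a margin of 0.1 kcal/mol, as far as that range reaches from the median; the two margins come from how far the corrections scatter; the error of the level itself is in neither. On this step the coarser rule gives -24.9 kcal/mol against -25.2 kcal/mol computed: 0.3 kcal/mol apart, inside the coarser rule's margin of 1.4 kcal/mol. The class's rule, worked likewise: -26.1 kcal/mol plus 0.6 kcal/mol gives -25.5 kcal/mol, 0.3 kcal/mol from the computed -25.2 kcal/mol, outside the class's margin of 0.1 kcal/mol; of the two rules neither lands nearer.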